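Bonds to make in `O=C1CC[N+:7](=[CH2:5])[N-:1]1.CCOC(=O)C[C:6]#[CH:3]>>CCOC(=O)C[C:6]1=[CH:3][N:1]2C(=O)CC[N:7]2[CH2:5]1`: C5-C6 and N1-C3. Nothing has to break outright: C5-N7 drops to a single bond, and C6-C3 goes from triple to double. The step drawn here, read from left to right, is a 1,3-dipolar cycloaddition of an azomethine imine to an alkyne.

One molecule, `[CH2:5]=[N+:7]1CCC(=O)[N-:1]1`, is a five-membered ring built from N1, N7, two methylene carbons and a carbonyl carbon. N1 carries the formal negative charge and is bonded to the carbonyl carbon and to N7. N7 carries the formal positive charge and holds C5, a methylene end outside the ring, by a double bond. The other molecule, `[CH:3]#[C:6]CC(=O)OCC`, is the ethyl ester of a terminal alkyne: C3 bears one hydrogen, and C6 bears a methylene carbon that links it to the ester group. The new bonds join the two ends of the three-atom unit C5, N7, N1 to the two alkyne carbons, with C5 going to the substituted carbon C6 and N1 to C3, the carbon with the hydrogen.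

The product, `CCOC(=O)C[C:6]1=[CH:3][N:1]2C(=O)CC[N:7]2[CH2:5]1`, has a new five-membered ring of N1, N7, C5, C6 and C3, sharing N1 and N7 with the old ring. The formal charges are gone, C5 is now a methylene carbon between N7 and C6, and C3 is an alkene carbon bonded to N1.

Counted from the separated molecules: electronic energies, gas phase, geometries from B3LYP-D3(BJ)/def2-SVP throughout. -1.3 kcal/mol: by so much this step's barrier moves from M06-2X/def2-TZVP, 8.7 kcal/mol, to ωB97M-V/def2-TZVP, 7.4 kcal/mol. Computed alike, 392 steps of its class show a median move of -1.1 kcal/mol; eight of ten of those steps lie between -1.6 kcal/mol and -0.5 kcal/mol: this step lies inside that span. Take what M06-2X/def2-TZVP gives for the barrier of a next step computed alike, add the class's median, and the result estimates the ωB97M-V/def2-TZVP barrier within an allowance of 0.6 kcal/mol: among the steps counted the allowance covered eight of ten or more. Taken as it is, this step's barrier at M06-2X/def2-TZVP misses the one at ωB97M-V/def2-TZVP by 1.3 kcal/mol; the sum with the median is 7.6 kcal/mol, 0.2 kcal/mol the distance left: within the allowance. This step is itself among the 392 steps counted.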